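I start with what the forecaster could see. It had the two drawn molecules, the product, the bonds that change, the level and the medium. It had no energy, no length, no bond order from any calculation. I take the same seat and read the drawings.

Here is the whole step: `Cl[C:7]#[N+:1][O-:5].N#CCOC(=O)[CH:3]=[CH2:4]>>N#CCOC(=O)[C@@H:3]1[C:7](Cl)=[N:1][O:5][CH2:4]1`. To fix the names, partner A is `[O-:5][N+:1]#[C:7]Cl`, which bears N1, O5 and C7, and partner B is `[CH2:4]=[CH:3]C(=O)OCC#N`, which bears C3 and C4. In partner A the chlorine sits on C7. C7 is drawn with a triple bond to N1. N1 carries a formal positive charge, O5 a formal negative one. In partner B the ester group hangs on C3. C4 is a methylene end. The ester oxygen carries a methylene group with a cyano group on it.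

I go through the bonds. C7-C3 forms. O5-C4 forms. C7-N1 drops to a double bond. C3-C4 drops to a single bond. The product ring holds C3, C7, N1, O5 and C4. At the transition state the reacting atoms form a ring of five atoms, and the path in question is the one with the ester carbonyl group s-cis to the reacting double bond.

Now the reasoning of the forecaster, kept brief. The forecaster reasoned that the ester group pulls electrons out of the alkene and should make it a willing partner for the dipole. It thought the cyanomethyl tail would add only a slight further pull. The forecaster argued that the chlorine on C7 should make the dipole more electrophilic and keep the barrier on the moderate side. The forecaster pictured the dipole carbon reaching toward C3 while the oxygen would hang back. From that it expected C7-C3 to be the shorter of the two contacts at the saddle point, and it expected O5-C4 to be the longer. The forecaster judged that both contacts would still stand well beyond their final single-bond lengths. It also reasoned that making two sigma bonds from a pi bond and a dipole should release much energy. On both counts it expected an early transition state.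

I turn to the calculation and begin with geometry. I commit to one bond at a time. The optimised saddle point has a C7-C3 distance of 2.32 Å at the transition state. On this carbon-carbon contact, the forecast of 2.20 Å for C7-C3 is 0.12 Å shorter than the calculated value and counts as a hit. For scale, the same pair of atoms ends with a C7-C3 distance of 1.52 Å at the product end of the path.

Next the oxygen end. The same structure shows an O5-C4 distance of 2.23 Å at the transition state. The forecast of 2.45 Å for O5-C4 is 0.22 Å longer than the calculated value. The guess that C7-C3 would be the shorter contact at the saddle point does not hold: O5-C4 is the shorter. In the finished ring I find an O5-C4 distance of 1.45 Å at the product end of the path.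

Lengths alone do not say how much bonding is there. I need bond orders, and a convention for them: by bond order is meant the Wiberg bond order in the IAO basis, by charge the IAO charge, at B3LYP-D3(BJ)/def2-SVP. With that fixed, the bond order of C7-C3 at the transition state, 0.23, and that of O5-C4, 0.25, are about the same. Counted as progress, C7-C3 has made 24% of its change in bond order at the transition state, and O5-C4 has made 27% of its change in bond order. The old bonds also move: I read C7-N1 with a bond order of 2.07, C3-C4 with a bond order of 1.61 and O5-N1 with a bond order of 1.41. As for the course of the path, along the path the bonds change in one stage. One figure gathers the evenness of these changes, namely a synchronicity of 0.94 at the transition state. Where on the path does the saddle point lie? The blind forecast that the transition state would be early holds: the transition state is early.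

Energies remain. I need a convention here too: unless something else is named, an energy here is an electronic energy at ωB97M-V/def2-TZVP on geometries from B3LYP-D3(BJ)/def2-SVP in the gas phase, and a barrier is counted from the separated molecules. What does it cost to bend the two molecules into shape? In the computed split, the electronic distortion energy of partner A at B3LYP-D3(BJ)/def2-SVP in the gas phase, 13.9 kcal/mol, is larger than that of partner B, 3.0 kcal/mol. Against that cost stands an electronic interaction energy of -15.4 kcal/mol between the two distorted partners at the transition state at B3LYP-D3(BJ)/def2-SVP in the gas phase. On the geometry level itself this leaves a barrier of 1.4 kcal/mol in electronic energy above the separated molecules at B3LYP-D3(BJ)/def2-SVP in the gas phase. The way out to the product is a reaction energy in electronic energy between the separate, relaxed molecules of the two sides at ωB97M-V/def2-TZVP//B3LYP-D3(BJ)/def2-SVP in the gas phase that comes to -55.6 kcal/mol. The last quantity is the climb that was asked for, and the calculation gives a barrier of 6.5 kcal/mol in electronic energy above the separated molecules at ωB97M-V/def2-TZVP//B3LYP-D3(BJ)/def2-SVP in the gas phase. For this height, the blind forecast of 9.0 kcal/mol for the barrier in electronic energy above the separated molecules at ωB97M-V/def2-TZVP//B3LYP-D3(BJ)/def2-SVP in the gas phase lies 2.5 kcal/mol over the calculated value.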